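At the reactant end of the path, before any bond has started to change, the step stands as `CO[c:5]1c(=O)o[cH:4][cH:2][cH:1]1.CO[C:3]#[CH:8]>>CO[C@:5]12C(=O)O[C@H:4]([CH:2]=[CH:1]1)[CH:8]=[C:3]2OC`. The step drawn here, read from left to right, is a Diels-Alder reaction of a 2-pyrone with an alkyne.

What is the ring molecule? It is `CO[c:5]1[cH:1][cH:2][cH:4]oc1=O`, a six-membered ring of five carbons and one oxygen. One ring carbon carries a carbonyl group and is bonded to the ring oxygen. The four other ring carbons run as a chain: C4, C2, C1, C5. Written with localised bonds, C5-C1 and C2-C4 are the double bonds of the diene, and C1-C2 is the single bond between them.

What is its partner? It is `[CH:8]#[C:3]OC`, in which C3 and C8 share a triple bond. C3 bears a methoxy group, bonded through its oxygen, and C8 bears a hydrogen.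

What stands at the reacting atoms? In the ring molecule they are the two ends of the diene. C5 bears a second methoxy group and is bonded to the carbonyl carbon. C4 bears a hydrogen and is bonded to the ring oxygen. The inner carbons C1 and C2 bear one hydrogen each.

Which bonds form? Two bonds form: C5-C3 and C4-C8. The methoxy-bearing end of the diene thus joins the methoxy-bearing carbon of the alkyne, and the hydrogen-bearing end joins the hydrogen-bearing carbon. No bond is drawn as breaking.

What becomes of the bonds that are already there? C1-C2 rises to a double bond. C5-C1 drops to a single bond, and C2-C4 drops to a single bond. C3-C8, a triple bond in the alkyne, is a double bond in the product, and C3 keeps its methoxy group.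

What does the product look like? It is `CO[C:3]1=[CH:8][C@H:4]2[CH:2]=[CH:1][C@:5]1(OC)C(=O)O2`. C5 and C4 are joined by three links of two atoms each: C1 and C2; C3 and C8; the carbonyl carbon and the ring oxygen. C5 carries the methoxy oxygen, the carbonyl carbon, C1 and C3, and no hydrogen. C4 carries the ring oxygen, C2, C8 and a hydrogen.

At B3LYP-D3(BJ)/def2-SVP in the gas phase: electronic energies, counted from the complex of the two partners; a bond's progress is the share made of its change in Wiberg bond order between the path's two ends. The step has a barrier of 24.6 kcal/mol and a reaction energy of -34.9 kcal/mol. At the saddle point C5-C3 measures 2.41 Å (bond order 0.21) and C4-C8 measures 2.15 Å (bond order 0.36).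

There the two forming bonds have come 29% of their way on the mean; in its class, 375 steps computed alike, the median is 33% and eight of ten lie between 31% and 34%: this step lies under the lower end of that span. Cut in two at their median reaction energy, -32.2 kcal/mol, these steps part so: the more downhill half has its saddle points at a median of 32%, the other half at 34%: in this class the bonds have come less far at the saddle points of the more downhill steps; this step is of the more downhill half. The 167 classes computed alike, cut in three by their median reaction energies: in the most downhill third (-107.9 kcal/mol to -35.0 kcal/mol) the classes' saddle points lie at a median of 26%, in the middle third at 39%, in the third at the uphill end (-7.8 kcal/mol to +38.4 kcal/mol) at 51%; this step's class, at -32.2 kcal/mol, is of the middle third; for related steps textbooks know this direction, the more downhill the earlier the saddle point, as the Hammond postulate. A next step of this step's class has 2 points to allow for around the class's median: eight of ten or more of its steps keep within that; less far the more downhill that next step is.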